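Study notes, as drawn: `[CH2:9]=[N+:3]=[N-:8].Fc1c(F)c(F)c([C:2]#[CH:5])c(F)c1F>>Fc1c(F)c(F)c([C:2]2=[CH:5][CH2:9][N:3]=[N:8]2)c(F)c1F`. C5 carries a hydrogen and C2 carries the pentafluorophenyl ring. On the other partner, C9 is a methylene end bonded to N3, and N8 is the terminal nitrogen. As drawn, from left to right, this step is a 1,3-dipolar cycloaddition of a diazo compound to an alkyne. C9-C5 and N8-C2 form, C9-N3 drops to a single bond, C2-C5 drops to a double bond, and the product holds a five-membered ring.

What height should the climb have? The forecaster reasoned that the five fluorines would withdraw electrons and lower the acceptor orbital of the alkyne. That should narrow the gap to the donor orbital of the diazo compound, and the forecaster expected a barrier below that of an unactivated alkyne. For the energy released, the forecaster reasoned that trading a carbon-carbon pi bond and a cumulated pi bond for two new sigma bonds would run strongly downhill. Conjugation of the new ring double bond with the aryl group should partly make up for the conjugation lost at the alkyne.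

Now for the numbers, since one saddle point can carry several of them. Convention for these notes: the level is ωB97M-V/def2-TZVP//B3LYP-D3(BJ)/def2-SVP in the gas phase and the energies are given in electronic energy, unless something else is named; a barrier is counted from the separated molecules. Here the calculation gives a barrier in electronic energy above the separated molecules at ωB97M-V/def2-TZVP//B3LYP-D3(BJ)/def2-SVP in the gas phase that comes to 13.9 kcal/mol. The blind forecast of 13.0 kcal/mol for the barrier in electronic energy above the separated molecules at ωB97M-V/def2-TZVP//B3LYP-D3(BJ)/def2-SVP in the gas phase lies 0.9 kcal/mol under the calculated value and counts as a hit.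

The two partners also sit together in a complex, the minimum at the reactant end of the path. Counted from there, the saddle point has a barrier in electronic energy above the complex of the two partners at ωB97M-V/def2-TZVP//B3LYP-D3(BJ)/def2-SVP in the gas phase that comes to 17.1 kcal/mol. As for the distance between the two zeros, counted from the complex of the two partners the barrier in electronic energy at B3LYP-D3(BJ)/def2-SVP in the gas phase is 4.2 kcal/mol higher than counted from the separated molecules. The depth of the complex is no sharp number here: in a double-zeta basis close partners borrow each other's basis functions, and that lowers both the complex and the transition state by a few kcal/mol against the separated molecules.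

Next question: what happens when the geometries stay fixed and the method changes? On the geometries optimised at B3LYP-D3(BJ)/def2-SVP, the saddle point's and those of the minima on both sides, the barrier in electronic energy above the separated molecules in the gas phase comes to 10.2 kcal/mol at B3LYP-D3(BJ)/def2-SVP, 14.8 kcal/mol at M06-2X/def2-TZVP, 10.8 kcal/mol at PBE0-D3(BJ)/def2-TZVP, 13.7 kcal/mol at ωB97X-D/6-311+G(d,p) and 13.9 kcal/mol at ωB97M-V/def2-TZVP. Shift by shift, in electronic energy in the gas phase, the change from B3LYP-D3(BJ)/def2-SVP to M06-2X/def2-TZVP//B3LYP-D3(BJ)/def2-SVP raises the barrier, counted from the separated molecules, by 4.6 kcal/mol. Next, in electronic energy in the gas phase, the change from B3LYP-D3(BJ)/def2-SVP to ωB97X-D/6-311+G(d,p)//B3LYP-D3(BJ)/def2-SVP raises the barrier, counted from the separated molecules, by 3.5 kcal/mol. And for the remaining one, in electronic energy in the gas phase, the change from B3LYP-D3(BJ)/def2-SVP to PBE0-D3(BJ)/def2-TZVP//B3LYP-D3(BJ)/def2-SVP moves the barrier, counted from the separated molecules, by 0.6 kcal/mol, which counts as about the same.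

Last come the continuum models. Taking one medium at a time, going from the gas phase to a conductor-like polarizable continuum model of acetonitrile at B3LYP-D3(BJ)/def2-SVP, in electronic energy, moves the barrier, counted from the separated molecules, by 0.1 kcal/mol, which counts as about the same, and going from the gas phase to the SMD (solvation model based on density) continuum model of acetonitrile at B3LYP-D3(BJ)/def2-SVP, in electronic energy, moves the barrier, counted from the separated molecules, by 1.0 kcal/mol, which counts as about the same. For the other medium, going from the gas phase to a conductor-like polarizable continuum model of toluene at B3LYP-D3(BJ)/def2-SVP, in electronic energy, moves the barrier, counted from the separated molecules, by 0.2 kcal/mol, which counts as about the same, and going from the gas phase to the SMD (solvation model based on density) continuum model of toluene at B3LYP-D3(BJ)/def2-SVP, in electronic energy, moves the barrier, counted from the separated molecules, by 0.9 kcal/mol, which counts as about the same.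

Where does the step lead? The path shows a -50.2 kcal/mol reaction energy in electronic energy between the minima at the two ends of the path at B3LYP-D3(BJ)/def2-SVP in the gas phase. The step delivers a -53.6 kcal/mol reaction energy in electronic energy between the minima at the two ends of the path at ωB97M-V/def2-TZVP//B3LYP-D3(BJ)/def2-SVP in the gas phase. The step also has a -56.8 kcal/mol reaction energy in electronic energy between the separate, relaxed molecules of the two sides at ωB97M-V/def2-TZVP//B3LYP-D3(BJ)/def2-SVP in the gas phase. The blind forecast of -53.0 kcal/mol for the reaction energy in electronic energy between the separate, relaxed molecules of the two sides at ωB97M-V/def2-TZVP//B3LYP-D3(BJ)/def2-SVP in the gas phase lies 3.8 kcal/mol over the calculated value.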